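`c1c(C[N:6]2CC=C(c3c4ccccc4[nH]c3)CC2)occ1.[CH2:4](C=C)[Br:9]`

Two bonds concern you today, N6-C4 and C4-Br9, and here they are in the reaction as drawn: `c1c(C[N:6]2CC=C(c3c4ccccc4[nH]c3)CC2)occ1.[CH2:4](C=C)[Br:9]>>C=C[CH2:4][N@+:6]1(Cc2ccco2)CC=C(c2c[nH]c3ccccc23)CC1.[Br-:9]`. On the left, N6 carries three carbons: the methylene that bears the furan ring and two carbons of its own ring. C4 is the methylene of the allyl bromide, bonded to Br9. On the right, N6 carries four carbons and a formal positive charge, and Br9 stands apart as bromide. So N6-C4 forms and C4-Br9 breaks.

What happens here is a substitution of halide by a tertiary amine.

What, then, is the barrier of this step? Which kind of energy do you quote, and from which zero do you count? Let us fix one setting to begin with: values are gas-phase electronic energy, measured from the isolated molecules, if nothing else is said. The energies and coordinates were produced by a neural network potential, OrbMol v2. In that setting the saddle point shows a barrier of 20.2 kcal/mol above the isolated molecules, in electronic energy. The path was traced from one initial conformer.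

Now change the kind of energy. What does the treatment of low modes after Grimme do? It places each vibration between an ideal spring and a free rotor: the softer the vibration, the closer to the rotor. In free energy (low modes treated after Grimme, 298 K, 1 atm), the barrier from the separate molecules stands 14.4 kcal/mol higher than in electronic energy. The free-energy figure for the saddle point is a barrier of 34.6 kcal/mol above the separated molecules, in free energy.

And the zero? With two partners you have two candidates: the separate molecules, and the minimum that the two form with each other. How far apart do these lie? The electronic barrier is 6.8 kcal/mol higher from the complex of the two partners than from the separate molecules. On that second count the saddle point has a barrier of 27.0 kcal/mol above the complex of the two partners, in electronic energy. Turn once more to free energy, and you read a barrier of 28.4 kcal/mol above the partners' complex, in free energy. The potential was built to copy ωB97M-V in def2-TZVPD.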